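The question is how high the barrier of this step lies, how long its changing bonds are at the transition state, and what that transition state looks like.

The forecaster could see the drawn structures, the bonds that change, the level and the medium, but it could see no number of the calculation. The step it faced is drawn as `O=C(C(F)(F)F)[CH2:2][c:9]1[n:4][o:8][c:5](=O)[o:7]1>>O=C(C(F)(F)F)[CH2:2][N:4]=[C:9]=[O:7].O=[C:5]=[O:8]`. As drawn, from left to right, this step is a loss of carbon dioxide from a dioxazolone to an isocyanate (the Lossen type).

The drawing can be read atom by atom. The five-membered ring of the reactant runs through C9, N4, O8, C5 and O7 and closes back on C9, and C5 also carries an exocyclic carbonyl oxygen. Outside the ring, C9 bears the methylene carbon C2, and C2 bears a carbonyl group that ends in a trifluoromethyl group. In the drawn change, C2-N4 forms, and C2-C9, N4-O8 and C5-O7 break. C9-O7 and O8-C5 each rise to a double bond. C5 and O8 leave with the exocyclic oxygen as carbon dioxide. C9 stays bonded to N4 and O7 on both sides of the arrow, and in the product it is the central carbon of the isocyanate.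

The forecaster pictured C2 sliding from C9 onto N4 as N4-O8 let go. The forecaster judged the methylene beside the trifluoromethyl ketone to be a reluctant migrating group. The forecaster reasoned that this reluctance would add a penalty to an ordinary barrier for such a shift. The forecaster thought N4-O8 would be the weakest bond of the ring and expected it to be stretched past its normal length. C2-C9 should be only moderately elongated, with C2 bridging C9 and N4. The forecaster concluded that the transition state would be central overall.

The energies come next, and unless something else is named, an energy here is an electronic energy at ωB97M-V/def2-TZVP on geometries from B3LYP-D3(BJ)/def2-SVP in the gas phase, and a barrier is counted from the reactant at its lowest located minimum. The calculation gives a barrier in electronic energy above the reactant at its lowest located minimum at ωB97M-V/def2-TZVP//B3LYP-D3(BJ)/def2-SVP in the gas phase that comes to 42.6 kcal/mol. The blind forecast of 33.0 kcal/mol for the barrier in electronic energy above the reactant at its lowest located minimum at ωB97M-V/def2-TZVP//B3LYP-D3(BJ)/def2-SVP in the gas phase came out 9.6 kcal/mol too low. For the step as a whole, the computed balance is a reaction energy in electronic energy between the separate, relaxed molecules of the two sides at ωB97M-V/def2-TZVP//B3LYP-D3(BJ)/def2-SVP in the gas phase that comes to -38.9 kcal/mol.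

The geometry can now be taken bond by bond, beginning in the ring. The path opens with N4-O8 at 1.41 Å at the reactant end of the path and arrives at N4-O8 at 1.89 Å at the transition state. The forecast of 1.85 Å for N4-O8 came out 0.04 Å too short, which counts as a hit.

Outside the ring stands the carbon-carbon bond. The optimised reactant has C2-C9 at 1.48 Å at the reactant end of the path, and the saddle point has C2-C9 at 1.57 Å at the transition state. The forecast of 1.65 Å for C2-C9 came out 0.08 Å too long, which counts as a hit.

Two bonds of the drawing remain. For the second ring bond the pair of values is C5-O7 at 1.39 Å at the reactant end of the path and C5-O7 at 2.31 Å at the transition state. The new link appears as C2-N4 at 2.21 Å, and the path ends with C2-N4 at 1.42 Å at the product end of the path.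

How far each bond has changed needs bond orders, and the bond orders are of Wiberg's kind, in the IAO basis and the charges are IAO charges, at B3LYP-D3(BJ)/def2-SVP. Among the bonds that break, the bond order of C2-C9 at the transition state, 0.82, is larger than that of N4-O8, 0.37, and the bond order of N4-O8 at the transition state, 0.37, is larger than that of C5-O7, 0.12. The new link has a bond order of 0.13 for C2-N4 at the transition state. The two bonds that end up double carry a bond order of 1.57 for C9-O7 and a bond order of 1.70 for O8-C5.

Three atoms of the ring can also be read by their charges. The oxygen O7 has a charge of -0.30 e on O7 at the reactant end of the path and a charge of -0.48 e on O7 at the transition state. The oxygen O8 has a charge of -0.21 e on O8 at the reactant end of the path and a charge of -0.27 e on O8 at the transition state. The ring carbon C9 has a charge of 0.32 e on C9 at the reactant end of the path and a charge of 0.40 e on C9 at the transition state.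

The look of the transition state rests on the progress of each bond. C5-O7 has covered 88% of the way to its product bond order, and N4-O8 has covered 63% of the way to its product bond order. Of the two bonds at C2, C2-C9 has covered 19% of the way to its product bond order, and C2-N4 has covered 12% of the way to its product bond order. As for the sequence, along the path C5-O7 changes before N4-O8. Along the path C2-C9 lags behind N4-O8. The four forming and breaking bonds have made 46% of their change in bond order on average at the transition state. The blind forecast that the transition state would be central holds: this is a central transition state.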